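The two reactants are `C/[CH:8]=[CH:3]/N` and `[H]/N=[C:5](/C)[NH2:9]`. In the first, C8 carries a methyl group and C3 carries an amino group, and the two carbons are joined by a double bond. In the second, C5 carries a methyl group, a doubly bonded imine nitrogen and the amino nitrogen N9. The product is `[H]/N=[C:5](/C)[C@H:8](C)[CH:3](N)[NH2:9]`: C5 keeps its imine nitrogen and its methyl group, and C3 now bears two amino groups.

Which bonds must change? C5-C8 forms, N9-C3 forms and C5-N9 breaks. C3-C8 drops to a single bond. The reacting atoms C5, C8, C3 and N9 close a ring of four atoms at the transition state.

What would one expect from these structures alone? The forecaster reasoned that the amino group on C3 pushes electron density onto C8, so that C8 should attack C5. The forecaster thought that N9 would have reason to leave C5 only once C3 had become electron-poor. It therefore expected the carbon-carbon bond to change ahead of the nitrogen transfer, and it expected the path to run in two stages through one transition state. The transition state should, in the forecaster's view, be central. The forecaster argued that a four-centre transfer between two neutral partners without any relay or catalyst forces poor overlap, and it expected the barrier to reflect that cost.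

Two conventions are needed for following the path. For the energies, energies are given in electronic energy at B3LYP-D3(BJ)/def2-SVP in the gas phase, unless something else is named, and a barrier is counted from the complex of the two partners. For the bonds, by bond order is meant the Wiberg bond order in the IAO basis.

Where do the four atoms stand on the reactant side of the path? The thing to look at is the carbon-carbon contact beside the two bonds of the nitrogen: 25% into the stretch of the path in which the bonds change, the electronic energy at B3LYP-D3(BJ)/def2-SVP in the gas phase stands at 46.1 kcal/mol above the complex of the two partners; C5-C8 is 2.01 Å long (bond order 0.34), N9-C3 is 2.47 Å long (0.05), C5-N9 is 1.47 Å long (0.96).

In what sequence do the bonds change? C5-C8 reaches half of its change at 33% of the stretch of the path in which the bonds change, and N9-C3 reaches half of its change at 60% of that stretch. Concerning the sequence of the two new bonds, the blind forecast that C5-C8 would change before N9-C3 along the path holds: along the path N9-C3 lags behind C5-C8. For the bond that is given up, C5-N9 reaches half of its change at 67% of the stretch of the path in which the bonds change.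

Does the path pause between these changes? The blind forecast that the path would run in two stages does not hold: along the path the bonds change in one stage.

Where does the top of the path lie? In the calculation the transition state comes at 55% of the stretch of the path in which the bonds change. On its character, the blind forecast that the transition state would be central holds: judged by how far the bond changes have come, the transition state is central.

How high is that top? The path's own level yields a barrier of 60.4 kcal/mol in electronic energy above the complex of the two partners at B3LYP-D3(BJ)/def2-SVP in the gas phase. A single-point energy on the same geometries comes to a barrier of 60.2 kcal/mol in electronic energy above the complex of the two partners at ωB97M-V/def2-TZVP//B3LYP-D3(BJ)/def2-SVP in the gas phase. As to the height, the blind forecast of 38.0 kcal/mol for the barrier in electronic energy above the complex of the two partners at B3LYP-D3(BJ)/def2-SVP in the gas phase came out 22.4 kcal/mol too low.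

What remains is the product end, where the place of N9 between C5 and C3 is the thing to check: 99% into the stretch of the path in which the bonds change, the electronic energy at B3LYP-D3(BJ)/def2-SVP in the gas phase stands at 14.2 kcal/mol above the complex of the two partners; C5-C8 is 1.54 Å long (bond order 0.96), N9-C3 is 1.49 Å long (0.96), C5-N9 is 2.16 Å long (0.11).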